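`C[S-:5].C#CC[N+:2](C)(C)[CH3:7]`

Two bonds have to change in this step, S5-C7 and C7-N2: `C[S-:5].C#CC[N+:2](C)(C)[CH3:7]>>C[S:5][CH3:7].C#CC[N:2](C)C`. S5-C7 forms, and C7-N2 breaks. The methyl carbon C7 starts on the positively charged nitrogen N2 and ends on S5, the sulfur that carries the negative charge. N2 also bears two further methyl groups and a chain ending in a carbon-carbon triple bond, and all three stay on N2 in the product. S5 holds one methyl group at the start and two at the end. The step drawn here, read from left to right, is a bimolecular nucleophilic substitution at an onium salt by an anion.

What has to be known before anyone can quote "the barrier"? A height needs a zero. Is that zero the pair of separated molecules, or the complex they form? And how far does the height move when the level of theory changes while the geometries stay the same? The convention comes next: what follows is electronic energy at ωB97M-V/def2-TZVP on geometries from B3LYP-D3(BJ)/ma-def2-SVP (with p functions on hydrogen) in a conductor-like polarizable continuum model of acetonitrile, with each barrier counted from the separated molecules, wherever nothing else is named; the geometries were optimised in that medium too. For this step the calculation finds a barrier of 18.7 kcal/mol in electronic energy above the separated molecules at ωB97M-V/def2-TZVP//B3LYP-D3(BJ)/ma-def2-SVP (with p functions on hydrogen) in a conductor-like polarizable continuum model of acetonitrile.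

Yet the path begins at a minimum of its own, the complex of the two partners. What does the same saddle point look like from there? The step has a barrier of 26.6 kcal/mol in electronic energy above the complex of the two partners at ωB97M-V/def2-TZVP//B3LYP-D3(BJ)/ma-def2-SVP (with p functions on hydrogen) in a conductor-like polarizable continuum model of acetonitrile.

The gap between the two zeros needs a figure of its own, and the level of the geometries supplies one. There, counted from the complex of the two partners the barrier in electronic energy at B3LYP-D3(BJ)/ma-def2-SVP (with p functions on hydrogen) in a conductor-like polarizable continuum model of acetonitrile is 6.6 kcal/mol higher than counted from the separated molecules. Keep basis-set superposition in mind: with a double-zeta basis, partners that sit close use each other's basis functions, so the complex and the saddle point both come out a few kcal/mol too low relative to the separated molecules.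

The second question remains open. Which height goes with which level, once the structures are held in place? The barrier in electronic energy above the separated molecules in a conductor-like polarizable continuum model of acetonitrile, always with the saddle point and the minima on both sides as optimised at B3LYP-D3(BJ)/ma-def2-SVP (with p functions on hydrogen), comes to 16.6 kcal/mol at B3LYP-D3(BJ)/ma-def2-SVP (with p functions on hydrogen), 13.4 kcal/mol at B3LYP-D3(BJ)/def2-TZVP, 20.0 kcal/mol at ωB97X-D/def2-TZVP and 18.7 kcal/mol at ωB97M-V/def2-TZVP.

Where does the step lead? The two ends of the path give the last comparison. The step shows a reaction energy of -12.7 kcal/mol in electronic energy between the minima at the two ends of the path at ωB97M-V/def2-TZVP//B3LYP-D3(BJ)/ma-def2-SVP (with p functions on hydrogen) in a conductor-like polarizable continuum model of acetonitrile. The path carries a reaction energy of -8.6 kcal/mol in electronic energy between the minima at the two ends of the path at B3LYP-D3(BJ)/ma-def2-SVP (with p functions on hydrogen) in a conductor-like polarizable continuum model of acetonitrile.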